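Every bond stays in place through this step, and the phenyl ring, the carbonyl group, the pyridine ring and the triazole ring on it keep their connections at both points: `c1n(-c2nc[c:2]([cH:6]c2)[NH:3][C:5]([c:1]2ccccc2)=[O:4])ncn1`. No bond forms or breaks: this is a rotation about the carbon-nitrogen bond in an N-aryl amide. The moving part is C5-N3, the link between the carbonyl carbon C5 and the amide nitrogen N3, which also carries H3 and, through C2, the pyridine ring. At the start C2 stands on the side of O4, and at the end H3 does. The geometries and energies stem from the neural network potential OrbMol v2.

The forecaster saw a note on the starting form, the drawing and the kind of step, and no number. The forecaster reasoned that C5-N3 held partial double character, fed by the lone pair on N3 into the carbonyl group, and that turning the bond broke this overlap and set the barrier. It judged that barrier lower than in a simple alkyl amide, as the electron-poor ring at C2, drained by its ring nitrogen and the triazole, already shared the lone pair and could stabilise it further as the bond turned, while the phenyl on C5 weakened the amide resonance. It saw little crowding in the starting form, with the ring hydrogen on C6 near O4, perhaps in a weak attractive contact. It then reasoned that placing H3 beside O4 pushed the aromatic rings toward each other and forced them out of conjugation, with lost delocalisation and added repulsion only partly offset by face-to-face attraction and dipole changes, and it therefore placed the end above the start. At the transition state, it concluded, C5-N3 lost its double-bond character and stretched.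

How much energy does the turn cost? Counting starts at the starting form, with gas-phase electronic energy, if nothing else is said. The step demands a climb of 13.9 kcal/mol in electronic energy to the saddle point and a barrier of 13.7 kcal/mol in free energy (298 K, one atmosphere, low modes after Grimme). The path started from a single starting conformer. The end form faces a barrier of 10.9 kcal/mol in electronic energy for the way back. The end lies 3.0 kcal/mol above the start in electronic energy, and in free energy at 298 K the end lies at 2.9 kcal/mol against the start.

What happens at the axis itself? C5-N3 moves from 1.37 Å through 1.45 Å in the transition structure to 1.38 Å. Which way does the turn run? The torsion O4-C5-N3-H3 passes from about 170° through 67° in the transition state to about 5°, and at the transition state the torsion angle O4-C5-N3-C2 comes to -61°; it is about 0° at the start and about -160° at the end. At the saddle point C2 and H3 straddle the carbonyl plane and lean toward O4. What does the nitrogen do? The total of the bond angles around N3 moves from 360° through about 340° at the transition state to 358°. Only one of the two ways over the top was computed. What else moves? The group joined through N3-C2 turns as well: the twist about N3-C2 (zero when flat) reads about 40° in the transition structure, against about 10° at the start and about 35° at the end. A turn about C5-C1 comes with the motion, and C5-C1 reads 1.48 Å in the transition state, against 1.50 Å at the start and 1.50 Å at the end. C5-O4 is 1.20 Å at the transition state, against 1.21 Å at the start and 1.21 Å at the end. OrbMol v2 imitates ωB97M-V in def2-TZVPD.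

The forecast can now be marked item by item: barrier, end and axis. On the barrier in electronic energy the forecaster gave 15.0 kcal/mol, which is 1.1 kcal/mol too high. The forecast of 3.0 kcal/mol for the end minus the start in electronic energy met the computed value. The guess for the axis at the saddle point, 1.44 Å, came out 0.01 Å too short.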